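What happens to the atoms in the step `N[C:9](O)=[O:5].C[NH:7][CH:4](C)C>>C[NH:7][C@:9](N)(O)[O:5][CH:4](C)C`, and where does its barrier stand among the steps of its class? The reacting carbon C9 belongs to carbamic acid, where it carries an amino group and a hydroxyl group beside its double bond to O5. The reacting nitrogen N7 belongs to a secondary amine, where it carries a methyl group and one hydrogen. Its third neighbour, C4, is the methine carbon of an isopropyl group, with two methyl groups and one hydrogen of its own. By its class are meant the steps of two public data sets, computed anew, that share its pattern of bonds formed, broken and changed in order between the same elements. The change is confined to the atoms C4, N7, C9 and O5. Two bonds form and one breaks, and a fourth bond changes in order. The C4-N7 bond breaks, which takes the isopropyl group off the nitrogen. The N7-C9 bond forms, joining the amine to the carbon of the acid. The C4-O5 bond forms in the same step, which places the isopropyl group on the oxygen. The C9-O5 bond drops to a single bond. At the saddle point the reacting atoms form a ring of four atoms. No hydrogen changes its place in the drawing: the amino and hydroxyl groups stay on C9, and the methyl group and the hydrogen stay on N7. New in the product `C[NH:7][C@:9](N)(O)[O:5][CH:4](C)C` is a carbon C9 with four single bonds, to N7, to O5, to the amino nitrogen and to the hydroxyl oxygen, drawn as a stereocentre. O5 now bears C9 and C4, and N7 now bears C9 in place of C4. The geometries come from B3LYP-D3(BJ)/def2-SVP; the barriers, electronic energies in the gas phase, count from the separated molecules. Between M06-2X/def2-TZVP and ωB97M-V/def2-TZVP this step's barrier moves by -2.8 kcal/mol: from 79.5 kcal/mol to 76.7 kcal/mol. The 121 steps of its class computed alike show -1.0 kcal/mol in the median for that change, eight of ten between -2.4 kcal/mol and -0.1 kcal/mol: this step lies under the lower end of that span. For a next step of this class computed alike: add the class's median to the barrier at M06-2X/def2-TZVP and allow for 1.4 kcal/mol: in eight of ten or more of these steps the sum lay that near the barrier at ωB97M-V/def2-TZVP. On this step itself 79.5 kcal/mol with the median added gives 78.5 kcal/mol, 1.8 kcal/mol from the 76.7 kcal/mol at ωB97M-V/def2-TZVP: outside that allowance; taken as it is, the barrier at M06-2X/def2-TZVP misses that at ωB97M-V/def2-TZVP by 2.8 kcal/mol; this step is itself among the 121 steps counted.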